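A forecaster handed `[CH:7]#[N+:1][S-:9].CC(=O)O[C:3]1=[CH:5]CCCC1>>CC(=O)O[C@:3]12CCCC[C@H:5]1[CH:7]=[N:1][S:9]2` looks at once at the chain of three atoms C7, N1 and S9 and at the double bond between C3 and C5. The step drawn here, read from left to right, is a 1,3-dipolar cycloaddition of a nitrile sulfide to an alkene. Partner A is `[CH:7]#[N+:1][S-:9]`, which bears N1, C7 and S9, and partner B is `CC(=O)O[C:3]1=[CH:5]CCCC1`, which bears C3 and C5. As drawn, partner A has one hydrogen on C7, a formal positive charge on N1 and a formal negative charge on S9. In partner B, the oxygen of the ester group is bonded to C3, C5 carries one hydrogen, and both atoms belong to a six-membered ring. Two bonds form, C7-C5 and S9-C3, while C7-N1 drops to a double bond and C5-C3 drops to a single bond. The product carries a new five-membered ring that contains nitrogen and sulfur and is fused to the six-membered ring, with the ester group still in place.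

The forecaster reasoned that the oxygen on C3 would push electron density onto C5. It reasoned that C7 would be the electrophilic end of partner A and should pair with C5. The forecaster expected the large, soft sulfur to take C3. The forecaster argued that C7-C5 would be the stronger orbital match, between two small atoms. It expected S9-C3 to be intrinsically long and to form at a tertiary carbon. The forecaster concluded that the carbon-carbon contact should be the tighter of the two and that the sulfur-carbon contact should trail it. The forecaster judged partner A to be a high-energy, easily decomposing species. It inferred that the step should release a great deal of energy. That release should put the transition state on the reactant side, with both new bonds still distant from their final lengths. The forecaster concluded that the transition state should be early. The forecaster assumed an intrinsically easy addition for so reactive a partner. It expected an added penalty at the ring carbon with the ester group.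

Now the calculation takes over. Barriers are counted from the separated molecules; unless something else is named they are given in electronic energy with zero-point energy, in the gas phase, at ωB97M-V/def2-TZVP//B3LYP-D3(BJ)/def2-SVP. The frontier orbitals come into view with the HOMO of partner A at -6.3 eV at B3LYP-D3(BJ)/def2-SVP and the LUMO of partner A at -0.7 eV at B3LYP-D3(BJ)/def2-SVP on one side. Facing them stand the HOMO of partner B at -6.6 eV at B3LYP-D3(BJ)/def2-SVP and the LUMO of partner B at 0.0 eV at B3LYP-D3(BJ)/def2-SVP. The gap from the HOMO of partner B to the LUMO of partner A at B3LYP-D3(BJ)/def2-SVP, 5.9 eV, is smaller than the gap from the HOMO of partner A to the LUMO of partner B at B3LYP-D3(BJ)/def2-SVP, 6.3 eV.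

What does it cost to bring the two molecules into the shape of the saddle point? The electronic distortion energy of partner A at B3LYP-D3(BJ)/def2-SVP in the gas phase, 16.4 kcal/mol, is larger than that of partner B, 9.3 kcal/mol. With the attraction between the distorted partners included, the 16.4 kcal/mol of electronic energy to distort partner A, the 9.3 kcal/mol of electronic energy to distort partner B and the electronic interaction energy of -19.7 kcal/mol between them add up to the barrier of 6.0 kcal/mol in electronic energy above the separated molecules at B3LYP-D3(BJ)/def2-SVP in the gas phase.

How high is the climb, then, on the other energy scales? Keeping the structures of the saddle point and of the minima on both sides as B3LYP-D3(BJ)/def2-SVP gave them, the barrier in electronic energy with zero-point energy above the separated molecules in the gas phase is 7.3 kcal/mol at B3LYP-D3(BJ)/def2-SVP, 12.6 kcal/mol at M06-2X/6-311+G(d,p), 11.7 kcal/mol at M06-2X/6-31G(d), 14.1 kcal/mol at ωB97X-D/6-311+G(d,p) and 13.5 kcal/mol at ωB97M-V/def2-TZVP. The blind forecast of 13.0 kcal/mol for the barrier in electronic energy with zero-point energy above the separated molecules at ωB97M-V/def2-TZVP//B3LYP-D3(BJ)/def2-SVP in the gas phase came out 0.5 kcal/mol too low, which counts as a hit. Across the whole step, the calculation has a reaction energy of -47.6 kcal/mol in electronic energy with zero-point energy between the separate, relaxed molecules of the two sides at ωB97M-V/def2-TZVP//B3LYP-D3(BJ)/def2-SVP in the gas phase.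

The next question concerns the geometry between the two ends of the path. The path has a single stage. At its saddle point the optimised structure has C7-C5 at 2.13 Å at the transition state. The forecast of 2.20 Å for C7-C5 came out 0.07 Å too long, which counts as a hit. At the sulfur end, the same structure has S9-C3 at 2.91 Å. The forecast of 2.60 Å for S9-C3 came out 0.31 Å too short. The finished ring then shows C7-C5 at 1.51 Å at the product end of the path and S9-C3 at 1.86 Å.

Lengths alone leave open how much electron density has moved and how far the bonding has changed. For these questions, the charges are IAO charges and the bond orders are of Wiberg's kind, in the IAO basis, at B3LYP-D3(BJ)/def2-SVP. Between the two molecules, partner A has taken up 0.08 e of charge at the transition state, and partner B has given up 0.08 e of charge at the transition state. The new contacts appear with C7-C5 with a bond order of 0.34 at the transition state and S9-C3 with a bond order of 0.20. Beside them stand C7-N1 with a bond order of 2.22 and C5-C3 with a bond order of 1.53.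

How far along the path does the saddle point stand? C7-C5 stands at 34% of its change in bond order, and S9-C3 stands at 21% of its change in bond order. The two forming bonds have made 28% of their change in bond order on average. The blind forecast that the transition state would be early holds: the saddle point is early.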